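`C=C[N:9]=[N+:3]=[N-:7].CO[C:6](C)=[CH2:4]`

The forecaster thought of the methoxy group on C6 as soon as it saw `C=C[N:9]=[N+:3]=[N-:7].CO[C:6](C)=[CH2:4]>>C=C[N:9]1[N:3]=[N:7][CH2:4][C@:6]1(C)OC`. The step drawn here, read from left to right, is a 1,3-dipolar cycloaddition of an azide to an alkene. Partner A is `C=C[N:9]=[N+:3]=[N-:7]`, which bears N3, N7 and N9, and partner B is `[CH2:4]=[C:6](C)OC`, which bears C4 and C6. The drawing has two bonds forming, N9-C6 and N7-C4, and they close a five-membered ring of N9, N3, N7, C4 and C6. C6 carries a methyl group and the methoxy group, C4 is a methylene end, and N9 carries the vinyl group.

Which of the two new bonds should be the shorter at the transition state? The forecaster reasoned that the methoxy group should push electron density onto C4 and that this should make C4 the nucleophilic carbon. It expected N7 to be the electrophilic end of the azide group. A bond between those two atoms should therefore be the shorter one at the transition state. The forecaster expected N9-C6 to stay clearly longer. It reasoned that the methoxy oxygen should stabilise a partial positive charge on C6 and that C6 should feel little need to close early. The methyl and methoxy groups on that carbon should also stand in the way of N9.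

How high should the barrier be? The forecaster argued that the high-lying occupied orbital of partner B should pair with the lowest unoccupied orbital of the azide group in partner A. It reasoned that conjugation with the vinyl group on N9 should lower that empty orbital further. The two groups on C6 should raise the cost somewhat. The forecaster concluded with a single figure for the barrier in electronic energy.

Where on the path should the transition state sit? The forecaster reasoned that long forming bonds and an open ring should place it early. A strongly exothermic reaction should push it the same way.

The geometry comes first in the calculation. The optimised transition state has a single imaginary frequency of 331i cm-1. Between the nitrogen bearing the vinyl group and the carbon bearing the methoxy group, the calculation puts N9-C6 at 2.30 Å at the transition state. The forecast of 2.45 Å for N9-C6 came out 0.15 Å too long, which counts as a hit. At the other contact the optimised structure has N7-C4 at 2.04 Å. The forecast of 2.15 Å for N7-C4 came out 0.11 Å too long, which counts as a hit. N7-C4 at the transition state, 2.04 Å, is shorter than N9-C6, 2.30 Å. Turning to the motion at the transition state, of the stretching of the two forming bonds in the imaginary mode, N7-C4 makes up 73%. The closed ring has N9-C6 at 1.47 Å at the product end of the path and N7-C4 at 1.47 Å.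

How high is the climb to this geometry? Unless something else is named, barriers are counted from the separated molecules and given in electronic energy, in the gas phase, at ωB97X-D/def2-TZVP//B3LYP-D3(BJ)/def2-SVP. For the whole step the calculation gives a reaction energy of -28.1 kcal/mol between the separate, relaxed molecules of the two sides, in electronic energy at ωB97X-D/def2-TZVP//B3LYP-D3(BJ)/def2-SVP in the gas phase. Each partner must be bent out of shape to reach the transition state, and the electronic distortion energy of partner A at B3LYP-D3(BJ)/def2-SVP in the gas phase, 25.0 kcal/mol, is larger than that of partner B, 8.7 kcal/mol. The 25.0 kcal/mol of electronic energy to distort partner A, the 8.7 kcal/mol of electronic energy to distort partner B and the electronic interaction energy of -20.1 kcal/mol between them add up to the barrier of 13.6 kcal/mol in electronic energy above the separated molecules at B3LYP-D3(BJ)/def2-SVP in the gas phase. Other levels come next. With the saddle point and the minima on both sides kept as optimised at B3LYP-D3(BJ)/def2-SVP, the barrier in electronic energy above the separated molecules in the gas phase comes to 13.6 kcal/mol at B3LYP-D3(BJ)/def2-SVP, 19.8 kcal/mol at M06-2X/6-311+G(d,p), 17.2 kcal/mol at PBE0-D3(BJ)/def2-TZVP, 19.3 kcal/mol at ωB97X-D/6-311+G(d,p) and 22.3 kcal/mol at ωB97X-D/def2-TZVP. The blind forecast of 17.0 kcal/mol for the barrier in electronic energy above the separated molecules at ωB97X-D/def2-TZVP//B3LYP-D3(BJ)/def2-SVP in the gas phase came out 5.3 kcal/mol too low.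

How far have the bonds come at the transition state? The charges are IAO charges and the bond orders are of Wiberg's kind, in the IAO basis, at B3LYP-D3(BJ)/def2-SVP. The two forming bonds stand with an N9-C6 bond order of 0.22 at the transition state and an N7-C4 bond order of 0.44. Within the partners the optimised structure has an N9-N3 bond order of 1.37, an N3-N7 bond order of 2.03 and a C6-C4 bond order of 1.42. Charge has moved between the partners by this point, and partner A has taken up 0.22 e of charge at the transition state. On the course of the change, along the path the bonds change in one stage. The two forming bonds have made 34% of their change in bond order on average at the transition state. The blind forecast that the transition state would be early holds: this is an early transition state.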